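`CN(C)C(=O)C[C@:1]1([N:5](C)C)[N:9]=[N:7]1`

C1, the ring carbon of `CN(C)C(=O)C[C:1]1([N:5](C)C)[N:9]=[N:7]1`, carries two groups beyond its two ring nitrogens: a dimethylamino group, bonded through N5, and a methylene group, which links C1 to the carbonyl carbon of a dimethylamide. C1 is therefore bonded to four atoms in all, and none of them is hydrogen. The ring has three atoms, C1, N9 and N7; N9 and N7 are joined by a double bond, and neither bears a substituent outside the ring. The step as drawn is `CN(C)C(=O)C[C@:1]1([N:5](C)C)[N:9]=[N:7]1>>CN(C)C(=O)C[C:1][N:5](C)C.[N:9]#[N:7]`. The step drawn here, read from left to right, is a loss of dinitrogen from a diazirine to a carbene. Two bonds break, C1-N9 and C1-N7, and the ring opens at both in the same step. N9 and N7 depart as the separate molecule `[N:9]#[N:7]`, in which the N9-N7 bond is drawn as a triple bond. In the product `CN(C)C(=O)C[C:1][N:5](C)C`, C1 bears two substituents, N5 and the methylene carbon, and has no bond to nitrogen N9 or N7. Electronic energies in the gas phase, barriers from the reactant at its lowest located minimum; both levels on geometries from B3LYP-D3(BJ)/def2-SVP. The barrier of this step: 15.0 kcal/mol at B3LYP/def2-SVP; 16.3 kcal/mol at B3LYP-D3(BJ)/def2-SVP; the move, +1.3 kcal/mol. Eight of ten of the 57 steps of its class computed alike show a move between -0.9 kcal/mol and +0.7 kcal/mol, with a median of -0.2 kcal/mol: this step lies over the upper end of that span. In the median the class hardly moves, by -0.2 kcal/mol: what matters is the allowance; for a next step of this class computed alike, add the class's median to its barrier at B3LYP/def2-SVP and allow 0.9 kcal/mol either way for the barrier at B3LYP-D3(BJ)/def2-SVP: it held in eight of ten or more of these steps. With nothing added this step's barriers at B3LYP/def2-SVP and at B3LYP-D3(BJ)/def2-SVP lie 1.3 kcal/mol apart; the class's median added gives a sum of 14.8 kcal/mol, 1.5 kcal/mol away: outside the allowance; on this step the median added makes the miss larger, not smaller. This step is itself among the 57 steps counted.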